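Which groups sit on the reacting atoms? In `Fc1ccc([C:6](=[O:4])[N-:1][N+:3]#[C:8]c2ccccc2)cc1>>Fc1ccc(-[c:6]2[o:4][c:8](-c3ccccc3)[n:3][n:1]2)cc1`, a para-fluorophenyl ring sits on the carbonyl carbon C6 and a phenyl ring sits on C8. The chain between these two carbons runs from C6 through N1 and N3 to C8, and the oxygen O4 is bonded to C6.

The step drawn here, read from left to right, is a ring closure of an N-acyl nitrile imine to a 1,3,4-oxadiazole.

How is the reactant built? It is one neutral molecule that carries two formal charges: N1 bears the negative charge and N3 the positive one. N3 is joined to C8 by a triple bond, and N1 stands between C6 and N3. C6 has a double bond to O4. No hydrogen sits on any of these five atoms.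

Which bonds change? O4 and C8 are the two atoms that meet, and C8-O4 is the one new bond. No bond breaks as drawn. C6-O4 drops to a single bond. N1-C6 rises to a double bond. C8-N3 goes from a triple bond to a double bond. The two nitrogens stay bonded to each other on both sides of the arrow, and neither carries any further group.

What is new in the product? The product `Fc1ccc(-[c:6]2[n:1][n:3][c:8](-c3ccccc3)[o:4]2)cc1` has no formal charge left on either nitrogen. It holds a new five-membered ring of one oxygen, two carbons and two nitrogens. C6 still bears the para-fluorophenyl ring and C8 the phenyl ring, and O4 now bridges these two carbons.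

The geometries come from B3LYP-D3(BJ)/def2-SVP; the barriers, electronic energies in the gas phase, count from the reactant at its lowest located minimum. -1.4 kcal/mol: by so much this step's barrier moves from B3LYP-D3(BJ)/def2-SVP, 6.6 kcal/mol, to ωB97M-V/def2-TZVP, 5.2 kcal/mol. Eight of ten of the 44 steps of its class computed alike show a move between -2.2 kcal/mol and -1.3 kcal/mol, with a median of -1.4 kcal/mol: this step lies inside that span. The barrier at B3LYP-D3(BJ)/def2-SVP with the class's median added came within 0.8 kcal/mol of the barrier at ωB97M-V/def2-TZVP in eight of ten or more of these steps: allow for as much on a next step of the class. Tried on this step: 5.2 kcal/mol expected, 5.2 kcal/mol found at ωB97M-V/def2-TZVP: off by 0.0 kcal/mol, inside the allowance.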